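The bond to be made in `CC(C)(C)[C:7](=[O:9])[N-:2][N+:5]#[C:4]c1ccccc1Cl>>CC(C)(C)[c:7]1[o:9][c:4](-c2ccccc2Cl)[n:5][n:2]1` is C4-O9, and no bond has to be broken. O9 starts as the carbonyl oxygen on C7, the carbon that carries the tert-butyl group. C4 starts at the other end of the chain, bonded to N5 and to the chlorophenyl ring. In the drawing, N2 bears the formal negative charge and N5 the formal positive one. Around the new bond, the drawn structures rearrange others: C7-O9 drops to a single bond, N2-C7 rises to a double bond, and C4-N5 drops to a double bond. Both formal charges are gone in the product, a five-membered ring of one oxygen, two nitrogens and two carbons.

The step drawn here, read from left to right, is a ring closure of an N-acyl nitrile imine to a 1,3,4-oxadiazole.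

How high does the path climb between these two structures? Does that height stay put when a different kind of energy is quoted? And what does the choice of standard state do to it?

Unless something else is named, barriers are counted from the reactant at its lowest located minimum and given in electronic energy, in the gas phase, at ωB97M-V/def2-TZVP//B3LYP-D3(BJ)/def2-SVP. The calculation finds for the closure a barrier that comes to 5.2 kcal/mol above the reactant at its lowest located minimum, in electronic energy at ωB97M-V/def2-TZVP//B3LYP-D3(BJ)/def2-SVP in the gas phase.

The next term to bring in is the zero-point energy, and with it the closure has a barrier that comes to 4.8 kcal/mol above the reactant at its lowest located minimum, in electronic energy with zero-point energy at ωB97M-V/def2-TZVP//B3LYP-D3(BJ)/def2-SVP in the gas phase. At B3LYP-D3(BJ)/def2-SVP in the gas phase, electronic energy with zero-point energy in place of electronic energy moves the barrier, counted from the reactant at its lowest located minimum, by 0.4 kcal/mol: the two values count as about the same.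

Thermal terms come next. As an enthalpy, the closure shows a barrier that comes to 4.2 kcal/mol above the reactant at its lowest located minimum, in enthalpy at ωB97M-V/def2-TZVP//B3LYP-D3(BJ)/def2-SVP in the gas phase. As a free energy, it shows a barrier that comes to 5.4 kcal/mol above the reactant at its lowest located minimum, in free energy (harmonic, 1 atm) at ωB97M-V/def2-TZVP//B3LYP-D3(BJ)/def2-SVP in the gas phase. At B3LYP-D3(BJ)/def2-SVP in the gas phase, free energy (harmonic, 1 atm) in place of electronic energy moves the barrier, counted from the reactant at its lowest located minimum, by 0.2 kcal/mol: the two values count as about the same.

That free energy treats every vibration as harmonic. The treatment of low modes after Grimme instead gives each vibration an entropy between that of a harmonic oscillator and that of a free rotor, closer to the rotor the softer the vibration, while zero-point energy and enthalpy stay harmonic. Computed in this way, the closure has a barrier that comes to 5.3 kcal/mol above the reactant at its lowest located minimum, in free energy (low modes after Grimme, 1 atm) at ωB97M-V/def2-TZVP//B3LYP-D3(BJ)/def2-SVP in the gas phase.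

The standard state is the last setting to examine. The harmonic treatment then yields a barrier that comes to 5.4 kcal/mol above the reactant at its lowest located minimum, in free energy (harmonic, 1 M) at ωB97M-V/def2-TZVP//B3LYP-D3(BJ)/def2-SVP in the gas phase. The treatment of low modes yields a barrier that comes to 5.3 kcal/mol above the reactant at its lowest located minimum, in free energy (low modes after Grimme, 1 M) at ωB97M-V/def2-TZVP//B3LYP-D3(BJ)/def2-SVP in the gas phase.

Where does the path end, once the ring is closed? The step has a reaction energy that comes to -28.4 kcal/mol between the minima at the two ends of the path, in electronic energy at B3LYP-D3(BJ)/def2-SVP in the gas phase. The step also has a reaction energy that comes to -38.5 kcal/mol between the minima at the two ends of the path, in electronic energy at ωB97M-V/def2-TZVP//B3LYP-D3(BJ)/def2-SVP in the gas phase.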